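Student: In this reaction as drawn, `C=[C:7]([O:8][C:3](=C)C)[O:4]C>>C=[C:3](C)[O:4]C.C=[C:7]=[O:8]`, which oxygen atom, the one bridging the two alkene carbons or the one of the methoxy group, is most negative at the transition state of the three places?

Tutor: The reactant `C=[C:7]([O:8][C:3](=C)C)[O:4]C` is a single molecule in which one alkene carbon bears a methoxy group and an oxygen bridge to a propenyl group. It splits into the enol ether `C=[C:3](C)[O:4]C` and the ketene `C=[C:7]=[O:8]`. C3-O4 forms, while C3-O8 and C7-O4 break. On the far side, where the path ends, the product molecules lie side by side in one complex.

Reactant end of the path, transition state, product end: in that order, the labelled atoms' IAO charges, at B3LYP-D3(BJ)/def2-SVP, in e: C3 0.22, 0.28, 0.22; O8 -0.32, -0.47, -0.28; C7 0.39, 0.40, 0.44; O4 -0.32, -0.23, -0.34.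

O8 is the bridging oxygen, bonded to the propenyl carbon C3 on one side and to the carbon that holds the methoxy group on the other; at the transition state O8 is more negative than at the reactant end of the path, by 0.15 e, and than at the product end, by 0.19 e.

Once more in the order reactant end of the path, transition state, product end, the bonds that change have these Wiberg orders (IAO basis, at B3LYP-D3(BJ)/def2-SVP): C3-O4 0.00, 0.51, 1.05; C3-O8 1.00, 0.36, 0.00; C7-O4 1.07, 0.81, 0.01; C7-O8 1.00, 1.33, 2.04.

C3-O8 ties the bridging oxygen to the propenyl group, and C7-O4 ties the methoxy oxygen to the carbon that becomes the middle atom of the ketene; at the transition state C3-O8, which breaks, has gone through 64% of its change in bond order, the most among the bonds that form or break, and C7-O4, which breaks, through 24%, the least.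

Over the bonds that form or break (C3-O4, C3-O8 and C7-O4), and not over those that only change their order, the synchronicity at the transition state comes to 0.77; at 1 all of them would have gone through the same share of their change in bond order.

The Wiberg orders of an atom's own changing bonds, summed at the reactant end of the path, then at the transition state, then at the product end: O8 (C3-O8 and C7-O8): 2.00, 1.69, 2.04, with its lowest value at the transition state.

Of every 100 labelled atoms, in the steps computed for this set as this one was, that have two or more changing bonds and are more negative at the transition state than at either end of the path, the sum of these bonds' orders is lowest at the transition state, by 0.10 or more against both ends, in 95, neither lowest nor highest by that much in 5, and highest in 0; O8 is one of the 95 with the lowest sum at the transition state.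

The four reacting atoms C3, O4, C7 and O8 make up the ring through which the methoxy group passes to the propenyl carbon, and for this passage the calculation finds a barrier in electronic energy above the minimum at the reactant end of the path at ωB97M-V/def2-TZVP//B3LYP-D3(BJ)/def2-SVP in the gas phase that comes to 62.1 kcal/mol.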